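What changes in the step `C[C:4](=O)[C@:8]1(C)[CH:5]=[CH:9][C:2](C(F)(F)F)=[CH:7]1>>C[C:4](=O)[C@@H:7]1[C:8](C)=[CH:5][CH:9]=[C:2]1C(F)(F)F`, bond by bond, and how high is its barrier? As drawn, C8 bears a methyl group and an acetyl group, attached through its carbonyl carbon C4, and it has no hydrogen; its ring neighbour C7 bears one hydrogen; C2, next to C7, bears the trifluoromethyl group; C5 and C9 bear one hydrogen each. The step drawn here, read from left to right, is a [1,5]-sigmatropic shift of an acyl group around a cyclopentadiene ring. Reactant and product each contain one carbon ring of five atoms. In the reactant the ring runs C8, C5, C9, C2, C7 and back to C8. Its two double bonds lie between C5 and C9 and between C2 and C7, and C8 is the one ring atom with four single bonds. The carbonyl carbon C4 keeps its oxygen and its own methyl group on both sides of the arrow. At C4, C4-C8 breaks and C4-C7 forms, so the acetyl group changes from C8 to its ring neighbour C7. Around the ring, C8-C5 rises to a double bond, C9-C5 drops to a single bond, C2-C9 rises to a double bond, and C7-C2 drops to a single bond. The remaining ring link, between C7 and C8, is single on both sides. In the product C7 has four single bonds, to C4, C8, C2 and its hydrogen; C8 bears the methyl group and is doubly bonded to C5; C2, with its trifluoromethyl group, is doubly bonded to C9. The drawn stereocentre lies at C8 in the reactant and at C7 in the product. Barriers from the reactant at its lowest located minimum, in electronic energy, in the gas phase, on geometries optimised at B3LYP-D3(BJ)/def2-SVP. The barrier of this step: 25.9 kcal/mol at M06-2X/def2-TZVP; 27.4 kcal/mol at ωB97M-V/def2-TZVP; the move, +1.5 kcal/mol. The class's own record, 136 steps computed alike: a median move of +1.6 kcal/mol, eight of ten from +1.2 kcal/mol to +1.9 kcal/mol: this step lies inside that span. Add the class's median to a barrier at M06-2X/def2-TZVP: in eight of ten or more of these steps the sum lay within 0.4 kcal/mol of the barrier at ωB97M-V/def2-TZVP; on a next step of the class allow for as much. For this step too the sum came within the allowance: 27.5 kcal/mol, 0.1 kcal/mol from its barrier at ωB97M-V/def2-TZVP; without the median added the miss is 1.5 kcal/mol; this step is itself among the 136 steps counted.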